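Before any energy is trusted, what do the drawings themselves say? In `O=[C:3]=[CH:2]F` the carbon C2 carries a fluorine and a hydrogen and is doubly bonded to C3, which in turn is doubly bonded to an oxygen. In `C1CO[CH:7]=[CH:6]C1` the double bond C7-C6 lies in a six-membered ring; C7 is bonded to the ring oxygen, C6 to a methylene group of the ring. The product `O=[C:3]1[C@H:2](F)[C@H:6]2CCCO[C@@H:7]12` has a four-membered ring joined to the six-membered one. Two bonds form: C2-C6 is a new bond, and C3-C7 is a new bond. C2-C3 drops to a single bond, and C7-C6 drops to a single bond. The carbonyl group on C3 is still there in the product, and the fluorine stays on C2.

What has to be known next? How high is the saddle point between the two molecules and the bicyclic ketone, and how does that number depend on the level at which it is evaluated? A convention is needed before anything is quoted: energies are given in electronic energy at B3LYP-D3(BJ)/def2-SVP in the gas phase, unless something else is named, and a barrier is counted from the separated molecules. The saddle point and the minima on both sides were optimised at that level, and every other level is a single point on those structures.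

At the geometry's own level the step has a barrier of 13.3 kcal/mol in electronic energy above the separated molecules at B3LYP-D3(BJ)/def2-SVP in the gas phase. Where does the product lie? The same treatment yields a reaction energy in electronic energy between the separate, relaxed molecules of the two sides at B3LYP-D3(BJ)/def2-SVP in the gas phase that comes to -33.7 kcal/mol.

Is that barrier a property of the step or of the level? The sceptic takes the other levels one by one. The next one assigns the step a barrier of 17.8 kcal/mol in electronic energy above the separated molecules at M06-2X/6-311+G(d,p)//B3LYP-D3(BJ)/def2-SVP in the gas phase. Set against the starting value, going from B3LYP-D3(BJ)/def2-SVP to M06-2X/6-311+G(d,p)//B3LYP-D3(BJ)/def2-SVP, in electronic energy in the gas phase, raises the barrier, counted from the separated molecules, by 4.4 kcal/mol. For the product side there is a reaction energy in electronic energy between the separate, relaxed molecules of the two sides at M06-2X/6-311+G(d,p)//B3LYP-D3(BJ)/def2-SVP in the gas phase that comes to -34.9 kcal/mol.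

Then come the two levels that share a basis set. One of them returns a barrier of 20.2 kcal/mol in electronic energy above the separated molecules at ωB97X-D/def2-TZVP//B3LYP-D3(BJ)/def2-SVP in the gas phase. As for the shift, going from B3LYP-D3(BJ)/def2-SVP to ωB97X-D/def2-TZVP//B3LYP-D3(BJ)/def2-SVP, in electronic energy in the gas phase, raises the barrier, counted from the separated molecules, by 6.8 kcal/mol. Its companion number is a reaction energy in electronic energy between the separate, relaxed molecules of the two sides at ωB97X-D/def2-TZVP//B3LYP-D3(BJ)/def2-SVP in the gas phase that comes to -34.5 kcal/mol.

What does the remaining level say of the same saddle point? Here the step comes with a barrier of 19.6 kcal/mol in electronic energy above the separated molecules at ωB97M-V/def2-TZVP//B3LYP-D3(BJ)/def2-SVP in the gas phase. Beside it stands a reaction energy in electronic energy between the separate, relaxed molecules of the two sides at ωB97M-V/def2-TZVP//B3LYP-D3(BJ)/def2-SVP in the gas phase that comes to -35.1 kcal/mol. Against the geometry's own level, going from B3LYP-D3(BJ)/def2-SVP to ωB97M-V/def2-TZVP//B3LYP-D3(BJ)/def2-SVP, in electronic energy in the gas phase, raises the barrier, counted from the separated molecules, by 6.3 kcal/mol.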